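Put yourself where the forecaster stood. No energy, no length and no charge from any calculation had reached it. What it had were the two structures and the bonds that change: `C[O:2]/[C:5]([C-:6]=[NH2+:1])=[CH:4]/C>>C[O:2][CH:4](C)[C:5]#[C:6][NH2:1]`.

On the left, the methoxy oxygen O2 sits on C5. C5 is double-bonded to C4, and C4 carries a methyl group and a hydrogen. C5 also carries C6, which is drawn with a negative charge and is double-bonded to N1, drawn with a positive charge. On the right, the methoxy oxygen sits on C4, C5 and C6 share a triple bond, and N1 is a neutral amino group on C6. The drawing therefore asks the methoxy group to move from one carbon to its neighbour. C4-O2 forms and O2-C5 breaks. C4-C5 drops to a single bond, N1-C6 drops to a single bond, and the two formal charges are gone from the right-hand side.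

The forecaster pictured the oxygen shared between C4 and C5 in a bridged three-membered ring at the transition state. It reasoned that a shift across a double bond had to pass through such a ring and that this should cost energy. The forecaster argued that the release of the separated charges and the new triple bond should lower that cost. The forecaster assumed that the methyl group on C4 would help as the oxygen attacked that carbon. The forecaster thought the step should be strongly exothermic. It inferred that the transition state should be early and lie on the reactant side. The breaking O2-C5 bond was expected to be only moderately stretched. The forming C4-O2 bond was expected to be still long.

Now the calculation. It locates a saddle point with a single imaginary frequency of 437i cm-1, and the path has a single stage.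

How far has the oxygen let go of C5 at the top of the climb? The bond that has to go begins with O2-C5 at 1.38 Å at the reactant end of the path, and then comes O2-C5 at 2.03 Å at the transition state. The forecast of 1.78 Å for O2-C5 is 0.25 Å shorter than the calculated value.

The new bond is the next thing to look at. Its final value is C4-O2 at 1.42 Å at the product end of the path, and the optimised structure at the saddle point has C4-O2 at 2.15 Å at the transition state. The forecast of 2.00 Å for C4-O2 is 0.15 Å shorter than the calculated value and counts as a hit. Side by side, C4-O2 at the transition state, 2.15 Å, is longer than O2-C5, 2.03 Å.

Next comes the height of the climb, and the energy of the whole step with it. What follows is electronic energy at ωB97M-V/def2-TZVP on geometries from B3LYP-D3(BJ)/def2-SVP in the gas phase wherever nothing else is named, with each barrier counted from the minimum at the reactant end of the path. Over the whole step the calculation has a reaction energy of -6.0 kcal/mol in electronic energy between the minima at the two ends of the path at ωB97M-V/def2-TZVP//B3LYP-D3(BJ)/def2-SVP in the gas phase. The climb itself comes out as a barrier of 69.8 kcal/mol in electronic energy above the minimum at the reactant end of the path at ωB97M-V/def2-TZVP//B3LYP-D3(BJ)/def2-SVP in the gas phase. The blind forecast of 24.0 kcal/mol for the barrier in electronic energy above the minimum at the reactant end of the path at ωB97M-V/def2-TZVP//B3LYP-D3(BJ)/def2-SVP in the gas phase lies 45.8 kcal/mol under the calculated value.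

That leaves the look of the transition state, and the electrons are the way in. By bond order is meant the Wiberg bond order in the IAO basis, by charge the IAO charge, at B3LYP-D3(BJ)/def2-SVP. Where does the charge go on the three atoms of the ring? The oxygen O2 carries -0.35 e on O2 at the reactant end of the path, and then -0.52 e on O2 at the transition state. The carbon that loses it has 0.15 e on C5 at the reactant end of the path, and then -0.01 e on C5 at the transition state. The carbon that receives it has -0.15 e on C4 at the reactant end of the path, and then 0.06 e on C4 at the transition state.

What do the bonds look like at that same point? The two bonds to oxygen appear as C4-O2 with a bond order of 0.32 and O2-C5 with a bond order of 0.28. The carbon and nitrogen chain shows C5-C6 with a bond order of 2.02, N1-C6 with a bond order of 1.40 and C4-C5 with a bond order of 1.44.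

How does the motion divide across the saddle point? O2-C5 makes up 81% of the stretching of the two forming and breaking bonds in the imaginary mode, and C4-O2 makes up 19% of the stretching of the two forming and breaking bonds in the imaginary mode.

How far has each bond come on the way across? C4-O2 has made 25% of its change in bond order at the transition state, and O2-C5 has made 75% of its change in bond order. Along the path C4-O2 lags behind O2-C5. The two forming and breaking bonds have made 50% of their change in bond order on average at the transition state. The blind forecast that the transition state would be early does not hold: this is a central transition state.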